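What changes between the atoms in this step, and how far does its barrier depend on the way the energy is computed?

Start from what is drawn, the groups around the reacting atoms: `COC/[C:1](=[N:5]\C)[O:4][C:7](C)=O>>COC[C:1]([N:5](C)[C:7](C)=O)=[O:4]`.

The step drawn here, read from left to right, is a Mumm rearrangement.

Take the left side first. C1 is the central carbon of the reactant, and it has three partners: the methylene carbon of a methoxymethyl group, N5 through a double bond, and O4 through a single bond. N5 carries a methyl group as its one substituent beyond C1. O4 has two single bonds, one to C1 and one to C7, and it links these two carbons. C7 is the carbonyl carbon of an acetyl group: besides O4, it holds a methyl group and a carbonyl oxygen of its own. That oxygen has no label, and its double bond to C7 stands on both sides of the arrow. The methoxymethyl group and the methyl group on N5 also appear unchanged on both sides.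

The four labelled atoms form one chain in the reactant, in the order C7, O4, C1, N5, and the two ends of that chain are N5 and C7. Nothing enters or leaves, and the reactant and product are isomers. Now read the arrow. N5-C7 forms and O4-C7 breaks. C1-O4 rises to a double bond, and C1-N5 drops to a single bond.

In the product, the new bond gives N5 three carbon partners: C1, C7 and its methyl carbon. O4 is now the carbonyl oxygen on C1.

On geometries from B3LYP-D3(BJ)/def2-SVP throughout: electronic energies in the gas phase, with barriers from the reactant at its lowest located minimum.

The barrier of this step: 18.4 kcal/mol at B3LYP-D3(BJ)/def2-SVP; 20.5 kcal/mol at ωB97M-V/def2-TZVP; the move, +2.1 kcal/mol.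

In its class, 110 steps computed alike, the same change comes to +1.9 kcal/mol in the median and to between +0.8 kcal/mol and +2.7 kcal/mol in eight of ten: this step lies inside that span.

What to allow for on a next step of this class computed alike: 1.1 kcal/mol around the barrier at B3LYP-D3(BJ)/def2-SVP with the class's median added, as in eight of ten or more of these steps.

For this step the sum is 20.3 kcal/mol and the barrier at ωB97M-V/def2-TZVP 20.5 kcal/mol: 0.2 kcal/mol apart, within the allowance; with nothing added the two barriers lie 2.1 kcal/mol apart; this step is itself among the 110 steps counted.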